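Let us look at what we have on the board: the azide `COc1ccc([N:5]=[N+:6]=[N-:2])cc1` and the alkene `[CH2:3]=[C:8](C#N)C#N`. On the azide, the chain of three nitrogens runs N5, N6, N2. N5 carries the aromatic ring, with a methoxy group at the para position, and N2 is the bare terminal nitrogen. On the alkene, both cyano groups sit on C8, and its partner C3 is a plain methylene end. So each molecule has one substituted end and one unsubstituted end, and we can join them in two ways.

One way takes the substituted carbon to the substituted nitrogen: `COc1ccc([N:5]=[N+:6]=[N-:2])cc1.N#C[C:8](C#N)=[CH2:3]>>COc1ccc([N:5]2[N:6]=[N:2][CH2:3][C:8]2(C#N)C#N)cc1`. Here N5-C8 and N2-C3 form. The other way takes the substituted carbon to the terminal nitrogen: `COc1ccc([N:5]=[N+:6]=[N-:2])cc1.N#C[C:8](C#N)=[CH2:3]>>COc1ccc([N:5]2[N:6]=[N:2][C:8](C#N)(C#N)[CH2:3]2)cc1`. Here N5-C3 and N2-C8 form. We call these the substituted carbon at substituted nitrogen path and the substituted carbon at terminal nitrogen path. On both, two bonds form, C8-C3 and N5-N6 drop to single bonds, and the product holds a ring of five atoms.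

What might the structures alone tell us? The forecaster reasoned that the methoxy group would push electron density into the azide. It reasoned that the two cyano groups would pull the empty frontier orbital of the alkene down. The forecaster mistook N2 for the nucleophilic end of the azide, which is in fact the substituted nitrogen N5, and thought that C3 would be the site of attack, as in a conjugate addition. On that basis, the forecaster reasoned that N2 would bond to C3 with N5 closing onto C8, and that C8 would hold the developing negative charge. From the same mistake about N2, the forecaster argued that the other path would reverse the natural polarity; it also argued, wrongly, that this path would bring the aryl group on N5 next to the two cyano groups, which happens only when N5 bonds to C8. The forecaster expected that the substituted carbon at substituted nitrogen path would have the lower barrier. The forecaster judged that the strong polarisation of the alkene would make the gap between the two barriers a clear one.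

What follows is electronic energy at ωB97M-V/def2-TZVP on geometries from B3LYP-D3(BJ)/def2-SVP in the gas phase, with each barrier counted from the separated molecules, wherever nothing else is named. The blind forecast that the substituted carbon at substituted nitrogen path would have the lower barrier does not hold: the barrier in electronic energy above the separated molecules at ωB97M-V/def2-TZVP//B3LYP-D3(BJ)/def2-SVP in the gas phase on the substituted carbon at substituted nitrogen path, 15.9 kcal/mol, is higher than that on the substituted carbon at terminal nitrogen path, 13.7 kcal/mol. On the size of the gap, the blind forecast of 5.0 kcal/mol for the gap by which the substituted carbon at substituted nitrogen path would lie below the other, both barriers taken in electronic energy above the separated molecules at ωB97M-V/def2-TZVP//B3LYP-D3(BJ)/def2-SVP in the gas phase, came out 7.2 kcal/mol too large.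

Now we walk each path up to its saddle point. By bond order is meant the Wiberg bond order in the IAO basis, at B3LYP-D3(BJ)/def2-SVP. On the substituted carbon at substituted nitrogen path, the reacting atoms form a ring of five atoms at the transition state. The optimised structure has lengths of 2.37 Å for N5-C8 and 1.88 Å for N2-C3 at the transition state of the substituted carbon at substituted nitrogen path. N2-C3 is further along than N5-C8 at the transition state of the substituted carbon at substituted nitrogen path. On average the two forming bonds stand at 37% of their change in bond order at the transition state of the substituted carbon at substituted nitrogen path.

Turning to the substituted carbon at terminal nitrogen path, the saddle point shows lengths of 1.91 Å for N5-C3 and 2.38 Å for N2-C8 at the transition state of the substituted carbon at terminal nitrogen path. Here, at the transition state of the substituted carbon at terminal nitrogen path, N2-C8 is less advanced than N5-C3. On average the two forming bonds stand at 37% of their change in bond order at the transition state of the substituted carbon at terminal nitrogen path.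

Let us set the two saddle points side by side. How far along the path do they stand? The transition state is early in both paths, and the mean share of their change in bond order that the two forming bonds have made at the transition state of the substituted carbon at substituted nitrogen path, 37%, and that at the transition state of the substituted carbon at terminal nitrogen path, 37%, are about the same. And how evenly do the two forming bonds move? The synchronicity at the transition state of the substituted carbon at terminal nitrogen path, 0.69, is larger than that at the transition state of the substituted carbon at substituted nitrogen path, 0.59.

Now the verdict at ωB97M-V/def2-TZVP: the substituted carbon at terminal nitrogen path is favoured over the substituted carbon at substituted nitrogen path, of the paths computed. The barrier in electronic energy above the separated molecules at ωB97M-V/def2-TZVP//B3LYP-D3(BJ)/def2-SVP in the gas phase of the substituted carbon at terminal nitrogen path lies 2.2 kcal/mol below that of the substituted carbon at substituted nitrogen path.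

What about the two product rings? The reaction energy in electronic energy between the separate, relaxed molecules of the two sides at ωB97M-V/def2-TZVP//B3LYP-D3(BJ)/def2-SVP in the gas phase on the substituted carbon at substituted nitrogen path, -20.6 kcal/mol, and that on the substituted carbon at terminal nitrogen path, -20.9 kcal/mol, are about the same.

Only part of the levels tried name the same winner. At the level of the geometries, the barrier in electronic energy above the separated molecules at B3LYP-D3(BJ)/def2-SVP in the gas phase on the substituted carbon at substituted nitrogen path, 8.5 kcal/mol, and that on the substituted carbon at terminal nitrogen path, 9.4 kcal/mol, are about the same.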